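`COC[C:4]1=[CH:3][CH2:2][S:5](=O)(=O)[C@H:9]1C`

Start with the ring. It has five atoms: S5 carries two oxygens and sits between C2, a plain methylene, and C9, which carries a methyl group and one hydrogen. C9 is joined to C4, and C4 carries the methoxymethyl group and is double-bonded to C3, which carries one hydrogen. So the two carbons on sulfur differ: one bears a methyl group, the other bears none.

Drawn out, the step is `COC[C:4]1=[CH:3][CH2:2][S:5](=O)(=O)[C@H:9]1C>>COC/[C:4]([CH:3]=[CH2:2])=[CH:9]/C.O=[S:5]=O`.

As drawn, from left to right, this step is a cheletropic loss of sulfur dioxide from a 3-sulfolene to a diene.

Reading the two sides against each other, C2-S5 and C9-S5 break, and the sulfur leaves with its two oxygens as a molecule of its own. C2-C3 and C4-C9 each rise to a double bond, and C3-C4 drops to a single bond. The methyl group stays on C9 and the methoxymethyl group stays on C4, both now on the open chain.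

The saddle point and the minima on both sides were optimised at B3LYP-D3(BJ)/def2-SVP, and each other level here is a single point on those structures. A chemist who takes a barrier from a paper has plain questions to ask. How high is this barrier at each level? How far does each number stand from the one at the geometry's own level? And what does each level give for the reaction energy?

The level is B3LYP-D3(BJ)/def2-SVP in the gas phase and the energies are given in electronic energy, unless something else is named; a barrier is counted from the reactant at its lowest located minimum.

The reference for the rest is a barrier of 23.5 kcal/mol in electronic energy above the reactant at its lowest located minimum at B3LYP-D3(BJ)/def2-SVP in the gas phase. A single point on the same structures gives a barrier of 26.4 kcal/mol in electronic energy above the reactant at its lowest located minimum at B3LYP/6-31G(d)//B3LYP-D3(BJ)/def2-SVP in the gas phase. The next single point comes to a barrier of 31.9 kcal/mol in electronic energy above the reactant at its lowest located minimum at PBE0-D3(BJ)/def2-SVP//B3LYP-D3(BJ)/def2-SVP in the gas phase. Its partner with the other basis set comes to a barrier of 38.0 kcal/mol in electronic energy above the reactant at its lowest located minimum at PBE0-D3(BJ)/def2-TZVP//B3LYP-D3(BJ)/def2-SVP in the gas phase. The last single point lands at a barrier of 33.6 kcal/mol in electronic energy above the reactant at its lowest located minimum at M06-2X/6-311+G(d,p)//B3LYP-D3(BJ)/def2-SVP in the gas phase.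

Now the far side of the step, the open chain and the sulfur dioxide against the ring. The reference here is a reaction energy of 11.6 kcal/mol in electronic energy between the separate, relaxed molecules of the two sides at B3LYP-D3(BJ)/def2-SVP in the gas phase, and the next single point gives a reaction energy of 6.1 kcal/mol in electronic energy between the separate, relaxed molecules of the two sides at B3LYP/6-31G(d)//B3LYP-D3(BJ)/def2-SVP in the gas phase. The following two come to a reaction energy of 22.9 kcal/mol in electronic energy between the separate, relaxed molecules of the two sides at PBE0-D3(BJ)/def2-SVP//B3LYP-D3(BJ)/def2-SVP in the gas phase and a reaction energy of 26.8 kcal/mol in electronic energy between the separate, relaxed molecules of the two sides at PBE0-D3(BJ)/def2-TZVP//B3LYP-D3(BJ)/def2-SVP in the gas phase. The last one comes to a reaction energy of 16.9 kcal/mol in electronic energy between the separate, relaxed molecules of the two sides at M06-2X/6-311+G(d,p)//B3LYP-D3(BJ)/def2-SVP in the gas phase.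

That leaves the distance of each barrier from the reference, taken in the same order.

Going from B3LYP-D3(BJ)/def2-SVP to B3LYP/6-31G(d)//B3LYP-D3(BJ)/def2-SVP, in electronic energy in the gas phase, raises the barrier, counted from the reactant at its lowest located minimum, by 2.9 kcal/mol. Next, going from B3LYP-D3(BJ)/def2-SVP to PBE0-D3(BJ)/def2-SVP//B3LYP-D3(BJ)/def2-SVP, in electronic energy in the gas phase, raises the barrier, counted from the reactant at its lowest located minimum, by 8.4 kcal/mol. Then, going from B3LYP-D3(BJ)/def2-SVP to PBE0-D3(BJ)/def2-TZVP//B3LYP-D3(BJ)/def2-SVP, in electronic energy in the gas phase, raises the barrier, counted from the reactant at its lowest located minimum, by 14.5 kcal/mol. Finally, going from B3LYP-D3(BJ)/def2-SVP to M06-2X/6-311+G(d,p)//B3LYP-D3(BJ)/def2-SVP, in electronic energy in the gas phase, raises the barrier, counted from the reactant at its lowest located minimum, by 10.1 kcal/mol.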